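We put the reaction on the whiteboard as drawn: `[H]/N=C/C1[O:9][CH:2]([CH3:3])[O:4]1>>[H]/N=C/C1[O+:9]=[C-:2][O:4]1.[CH4:3]`. On which atoms of the acetal carbon's surroundings, ring or methyl group, does the charge turn more negative the furthest on the way to the transition state?

The reactant `[H]/N=C/C1[O:9][CH:2]([CH3:3])[O:4]1` is a four-membered ring of two oxygens and two carbons; one ring carbon bears an imine side chain, the other a hydrogen and a methyl group. Methane `[CH4:3]` leaves the ring `[H]/N=C/C1[O+:9]=[C-:2][O:4]1`: C2-H2 breaks, C2-C3 breaks, C3-H2 forms. For the far side of the methane loss, the product end of the path is one complex in which the product molecules lie side by side.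

In e, and in the order reactant end of the path, transition state, product end, the named atoms bear these IAO charges, at B3LYP-D3(BJ)/def2-SVP: O9 -0.43, -0.35, -0.30; C2 0.31, 0.17, 0.13; H2 0.11, 0.23, 0.14; C3 -0.41, -0.55, -0.54; O4 -0.43, -0.35, -0.30. C3 is the methyl carbon and C2 the ring carbon between the two oxygens, and on the way to the transition state C3 and C2 have become more negative by 0.14 e and 0.14 e: the two largest such shifts among the named atoms. H2 is the hydrogen on that same ring carbon, the one that ends in methane, and on the way to the transition state H2 has become more positive by 0.12 e: the largest such shift among the named atoms.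

Again reactant end, transition state, product end of the path: the Wiberg orders (IAO basis, at B3LYP-D3(BJ)/def2-SVP) of the bonds that change: C3-H2 0.00, 0.16, 0.98; C2-H2 0.92, 0.76, 0.00; C2-C3 1.02, 0.64, 0.00; C2-O9 0.93, 1.06, 1.25; C2-O4 0.93, 1.06, 1.25. We look at the triangle of ring carbon, methyl carbon and hydrogen, where at the transition state C2-C3, which breaks, has gone through 37% of its change in bond order, the most among the bonds that form or break, and C3-H2, which forms, through 16%, the least. Over the bonds that form or break (C3-H2, C2-H2 and C2-C3), and not over those that only change their order, the synchronicity at the transition state comes to 0.71; at 1 all of them would have gone through the same share of their change in bond order. Reactant end of the path, transition state, product end: in that order, the sum of the Wiberg orders of the changing bonds that end at one atom: C3 (C3-H2 and C2-C3): 1.02, 0.80, 0.98, the transition state's the lowest of the three; C2 (C2-H2, C2-C3, C2-O9 and C2-O4): 3.80, 3.52, 2.50, the transition state's neither the lowest nor the highest of the three by as much as 0.10; H2 (C3-H2 and C2-H2): 0.92, 0.92, 0.98, all three within 0.10 of each other. For this expulsion of methane from the acetal carbon the calculation finds a barrier in electronic energy above the minimum at the reactant end of the path at ωB97M-V/def2-TZVP//B3LYP-D3(BJ)/def2-SVP in the gas phase that comes to 90.3 kcal/mol.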